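`CC(=O)[C:2]#[N+:1][N-:5]C.CN(C)C(=O)[C:4]#[N:7]`

Notes to self, step worked from the structures. Two bonds form, C2-N7 and N5-C4, and no bond breaks. The reaction as drawn: `CC(=O)[C:2]#[N+:1][N-:5]C.CN(C)C(=O)[C:4]#[N:7]>>CC(=O)[c:2]1[n:1][n:5](C)[c:4](C(=O)N(C)C)[n:7]1`. As drawn, from left to right, this step is a 1,3-dipolar cycloaddition of a nitrile imine to a nitrile.

Reading the drawing atom by atom. In the nitrile imine C2 carries the acetyl group and is triple-bonded to N1, which bears the formal plus charge. N1 is joined to N5, which bears the formal minus charge and the methyl group. In the nitrile C4 carries the dimethylamide group and is triple-bonded to N7. The pairing is fixed by the drawing: C2 meets N7, N5 meets C4. Going round the new ring gives C2, N1, N5, C4, N7, and back to C2. The product has a five-membered ring of three nitrogens and two carbons, and it has no formal charges. The acetyl group stays on C2, the methyl group on N5, the dimethylamide group on C4. N1 and N7 carry no substituent. Each triple bond of the reactants, C2-N1 and N7-C4, is a ring bond in the product, with both of its atoms kept.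

Conventions for everything below. Barriers are counted from the complex of the two partners; unless something else is named they are given in electronic energy, in the gas phase, at B3LYP-D3(BJ)/def2-SVP. Also, by bond order is meant the Wiberg bond order in the IAO basis.

How high is the climb from the complex? The calculation gives a barrier of 11.0 kcal/mol in electronic energy above the complex of the two partners at B3LYP-D3(BJ)/def2-SVP in the gas phase. Beside it stands a barrier of 13.3 kcal/mol in electronic energy above the complex of the two partners at ωB97M-V/def2-TZVP//B3LYP-D3(BJ)/def2-SVP in the gas phase.

Where does the transition state lie? The transition state lies at 27% of the stretch of the path in which the bonds change.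

How far have the two forming bonds come there? The two forming bonds have made 17% of their change in bond order at the transition state, on average: by that measure (under 40% early, over 60% late) it is early; where it lies on the way, in per cent of the stretch, is another measure.

Do the two new bonds change together or one after the other? Along the path C2-N7 changes before N5-C4. C2-N7 reaches half of its change at 49% of the stretch of the path in which the bonds change, and N5-C4 reaches half of its change at 67% of that stretch. The path has a single stage.

The atoms to look at along the way are C2 with N7, and N5 with C4. 51% into the stretch of the path in which the bonds change, the electronic energy at B3LYP-D3(BJ)/def2-SVP in the gas phase stands at 2.6 kcal/mol above the complex of the two partners; C2-N7 is 1.75 Å long (bond order 0.69), N5-C4 is 2.12 Å long (0.40).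

Again C2-N7 and N5-C4. 99% into that stretch the energy stands at -56.4 kcal/mol; C2-N7 is 1.39 Å long (bond order 1.25), N5-C4 is 1.46 Å long (1.17).

The point at 99% of that stretch is not the path's end: its energy stands 19.4 kcal/mol above the minimum at the product end of the path. For the step as a whole, the calculation finds a reaction energy in electronic energy between the minima at the two ends of the path at B3LYP-D3(BJ)/def2-SVP in the gas phase that comes to -75.8 kcal/mol.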